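A: In the reactant `COC1=[CH:2][C@@H:1]2[N:5]=[N:7][C@@:4]1(C(C)(C)C)[N:9]=[N:8]2`, C4 carries a tert-butyl group and is bonded to the ring carbon that holds the methoxy group. C1 carries one hydrogen and is bonded to C2, the other alkene carbon.

B: What links C1 and C4?

A: Three bridges: the alkene unit, the double-bonded pair N5 and N7, and the double-bonded pair N8 and N9.

B: And the change as drawn?

A: Written out, the step is `COC1=[CH:2][C@@H:1]2[N:5]=[N:7][C@@:4]1(C(C)(C)C)[N:9]=[N:8]2>>COc1[c:4](C(C)(C)C)[n:7][n:5][cH:1][cH:2]1.[N:8]#[N:9]`.

B: What kind of step is that?

A: As drawn, from left to right, this step is a retro-Diels-Alder loss of dinitrogen from the bicyclic adduct of an azine and an alkyne.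

B: Which bonds go?

A: C4-N9 breaks and N8-C1 breaks. N8 and N9 leave as dinitrogen. What stays behind is a six-membered ring with two adjacent nitrogens, still holding the methoxy group and the tert-butyl group.

B: What would one expect from the structures alone?

A: The forecaster reasoned that a new aromatic ring and a nitrogen triple bond would arise from the bicyclic framework. The forecaster thought that the transition state would already enjoy much of the stabilisation of the aromatic product. The forecaster concluded that the barrier would be easy to pass.

B: And the energy of the whole step?

A: The forecaster argued that the gain of the ring and the triple bond would outweigh the loss of two carbon-nitrogen single bonds and one nitrogen-nitrogen double bond. It expected the step to be strongly downhill.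

B: Then how high is the saddle point?

A: For the energies, unless the sentence names something else, read every energy as electronic energy at ωB97M-V/def2-TZVP on geometries from B3LYP-D3(BJ)/def2-SVP in the gas phase and every barrier as measured from the reactant at its lowest located minimum. The calculation gives a barrier of 2.1 kcal/mol above the reactant at its lowest located minimum, in electronic energy at ωB97M-V/def2-TZVP//B3LYP-D3(BJ)/def2-SVP in the gas phase.

The blind forecast of 13.0 kcal/mol for the barrier in electronic energy above the reactant at its lowest located minimum at ωB97M-V/def2-TZVP//B3LYP-D3(BJ)/def2-SVP in the gas phase lies 10.9 kcal/mol over the calculated value.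

B: Suppose the count starts at the minimum at the reactant end of the path. What then?

A: That count yields a barrier of 2.1 kcal/mol above the minimum at the reactant end of the path, in electronic energy at ωB97M-V/def2-TZVP//B3LYP-D3(BJ)/def2-SVP in the gas phase.

B: Does the figure depend on the method, with the geometries left alone?

A: One set of structures, the saddle point and the minima on both sides as optimised at B3LYP-D3(BJ)/def2-SVP, gives a barrier in electronic energy above the reactant at its lowest located minimum in the gas phase of 1.1 kcal/mol at B3LYP-D3(BJ)/def2-SVP, 0.6 kcal/mol at B3LYP-D3(BJ)/def2-TZVP, 1.7 kcal/mol at M06-2X/6-311+G(d,p), 2.4 kcal/mol at PBE0-D3(BJ)/def2-SVP and 2.1 kcal/mol at ωB97M-V/def2-TZVP.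

B: Set each one against the level of the geometry, please, starting with the basis set.

A: Going from B3LYP-D3(BJ)/def2-SVP to B3LYP-D3(BJ)/def2-TZVP//B3LYP-D3(BJ)/def2-SVP, in electronic energy in the gas phase, moves the barrier, counted from the reactant at its lowest located minimum, by 0.5 kcal/mol: the two values count as about the same.

B: And the two other methods?

A: Going from B3LYP-D3(BJ)/def2-SVP to M06-2X/6-311+G(d,p)//B3LYP-D3(BJ)/def2-SVP, in electronic energy in the gas phase, moves the barrier, counted from the reactant at its lowest located minimum, by 0.6 kcal/mol: the two values count as about the same. Going from B3LYP-D3(BJ)/def2-SVP to PBE0-D3(BJ)/def2-SVP//B3LYP-D3(BJ)/def2-SVP, in electronic energy in the gas phase, raises the barrier, counted from the reactant at its lowest located minimum, by 1.3 kcal/mol.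

B: Where does the step lead?

A: The path closes with a -63.9 kcal/mol reaction energy between the minima at the two ends of the path, in electronic energy at ωB97M-V/def2-TZVP//B3LYP-D3(BJ)/def2-SVP in the gas phase. The geometry's own level has a -63.2 kcal/mol reaction energy between the minima at the two ends of the path, in electronic energy at B3LYP-D3(BJ)/def2-SVP in the gas phase. A further count gives a -61.7 kcal/mol reaction energy between the separate, relaxed molecules of the two sides, in electronic energy at ωB97M-V/def2-TZVP//B3LYP-D3(BJ)/def2-SVP in the gas phase. The blind forecast of -65.0 kcal/mol for the reaction energy in electronic energy between the separate, relaxed molecules of the two sides at ωB97M-V/def2-TZVP//B3LYP-D3(BJ)/def2-SVP in the gas phase lies 3.3 kcal/mol under the calculated value.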